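The bonds to make and break can be read straight off the drawing, `COC[C:3]#[C:1][CH2:6][O:8][C:9](C)=[CH2:4]>>COC[C:3]([CH2:4][C:9](C)=[O:8])=[C:1]=[CH2:6]`: C4-C3 has to form and O8-C6 has to break. Take the left-hand side atom by atom. The methylene end C4 is double-bonded to C9, which also carries a methyl group and the oxygen O8. O8 links C9 to the methylene carbon C6, and C6 is joined to C1 of the triple bond C1-C3. C3 carries the methoxymethyl group. As drawn, the chain runs C4, C9, O8, C6, C1, C3.

The right-hand side shows what else has to give. C9-O8 rises to a double bond, C4-C9 drops to a single bond, C6-C1 gains double-bond character, and C1-C3 drops to a double bond. The product is a methyl ketone, and C3, C1 and C6 make up an allene. The step drawn here, read from left to right, is a propargyl Claisen-type [3,3]-sigmatropic rearrangement to an allene. At the saddle point the reacting atoms form a ring of six atoms. That saddle point and the minima on both sides were optimised at B3LYP-D3(BJ)/def2-SVP in the gas phase, and every other level here is a single point on those geometries.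

Anyone planning to use this step has a few plain questions. How high is the barrier? How far does that number differ from level to level on unchanged structures? What does each level give for the energy between reactant and product? Unless something else is named, barriers are counted from the reactant at its lowest located minimum and given in electronic energy, in the gas phase, at B3LYP-D3(BJ)/def2-SVP.

I want the shifts ahead of the barriers, taken one level name after another. First stop, B3LYP/def2-SVP: in electronic energy in the gas phase, the change from B3LYP-D3(BJ)/def2-SVP to B3LYP/def2-SVP//B3LYP-D3(BJ)/def2-SVP raises the barrier, counted from the reactant at its lowest located minimum, by 4.7 kcal/mol. The next level keeps the basis set and has another functional, and there in electronic energy in the gas phase, the change from B3LYP-D3(BJ)/def2-SVP to PBE0-D3(BJ)/def2-SVP//B3LYP-D3(BJ)/def2-SVP moves the barrier, counted from the reactant at its lowest located minimum, by 0.7 kcal/mol: the two values count as about the same. The last level has another functional and another basis set, and for it in electronic energy in the gas phase, the change from B3LYP-D3(BJ)/def2-SVP to M06-2X/6-31G(d)//B3LYP-D3(BJ)/def2-SVP raises the barrier, counted from the reactant at its lowest located minimum, by 4.0 kcal/mol.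

Now the barriers themselves, in the same order. The geometry's own level puts the step at a 24.9 kcal/mol barrier above the reactant at its lowest located minimum, in electronic energy at B3LYP-D3(BJ)/def2-SVP in the gas phase. The first stop comes out with a 29.6 kcal/mol barrier above the reactant at its lowest located minimum, in electronic energy at B3LYP/def2-SVP//B3LYP-D3(BJ)/def2-SVP in the gas phase. The second stop shows a 25.6 kcal/mol barrier above the reactant at its lowest located minimum, in electronic energy at PBE0-D3(BJ)/def2-SVP//B3LYP-D3(BJ)/def2-SVP in the gas phase. The third stop carries a 28.9 kcal/mol barrier above the reactant at its lowest located minimum, in electronic energy at M06-2X/6-31G(d)//B3LYP-D3(BJ)/def2-SVP in the gas phase.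

That leaves the two ends of the step, the reactant `C=C(C)OCC#CCOC` and the product `C=C=C(COC)CC(C)=O`. The geometry's own level assigns them a reaction energy of -27.3 kcal/mol between the reactant and the product, each at its lowest located minimum, in electronic energy at B3LYP-D3(BJ)/def2-SVP in the gas phase. The first stop has a reaction energy of -24.3 kcal/mol between the reactant and the product, each at its lowest located minimum, in electronic energy at B3LYP/def2-SVP//B3LYP-D3(BJ)/def2-SVP in the gas phase. The second stop shows a reaction energy of -27.9 kcal/mol between the reactant and the product, each at its lowest located minimum, in electronic energy at PBE0-D3(BJ)/def2-SVP//B3LYP-D3(BJ)/def2-SVP in the gas phase. The third stop comes out with a reaction energy of -23.9 kcal/mol between the reactant and the product, each at its lowest located minimum, in electronic energy at M06-2X/6-31G(d)//B3LYP-D3(BJ)/def2-SVP in the gas phase.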